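Look first at what is drawn. The reactant `FC(F)(F)c1ccc(/[CH:6]=[CH:2]/[CH:4]=[CH:7]\[CH:9]=[CH2:8])cc1` is an open chain of six carbons running C6, C2, C4, C7, C9, C8. Three double bonds are drawn in it, with single bonds between them. C6 carries a benzene ring, and that ring bears a trifluoromethyl group at the position opposite the chain. C8 is a plain methylene end. The product `FC(F)(F)c1ccc([C@@H:6]2[CH2:8][CH:9]=[CH:7][CH:4]=[CH:2]2)cc1` has a six-membered ring, and the aryl group now sits on a carbon with four single bonds.

Which bonds must change? C8-C6 forms, and that closes the ring. C8-C9 drops to a single bond, and so do C7-C4 and C2-C6. C9-C7 rises to a double bond, and C4-C2 rises to a double bond as well.

What would you say with only these drawings in hand? The forecaster reasoned that this is a thermal ring closure of a triene involving six electrons. It expected a barrier in the range it thought customary for closures of this type. It reasoned that the aryl group on C6 should alter that figure only slightly upward. The forecaster judged the reaction to be close to thermoneutral, so that the transition state should lie roughly midway. It also thought that the new bond and the shifting of the double bonds would go on jointly, so that the path should be one smooth stage over one transition state.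

Now walk along the path with me. Two conventions are needed. For the energies, the level is B3LYP-D3(BJ)/def2-SVP in the gas phase and the energies are given in electronic energy, unless something else is named; a barrier is counted from the minimum at the reactant end of the path. For the bonding, by bond order is meant the Wiberg bond order in the IAO basis, by charge the IAO charge.

Where do the two chain ends stand at the start of the stretch? Keep your eye on the gap between the methylene end and the aryl-bearing carbon: 3% into the stretch of the path in which the bonds change, the electronic energy at B3LYP-D3(BJ)/def2-SVP in the gas phase stands at 10.4 kcal/mol above the minimum at the reactant end of the path; C8-C6 is 2.74 Å long (bond order 0.07).

How high is the top? The path passes over a barrier in electronic energy above the minimum at the reactant end of the path at B3LYP-D3(BJ)/def2-SVP in the gas phase that comes to 18.8 kcal/mol. On the same geometries, a second method yields a barrier in electronic energy above the minimum at the reactant end of the path at ωB97M-V/def2-TZVP//B3LYP-D3(BJ)/def2-SVP in the gas phase that comes to 21.2 kcal/mol. Regarding that height, the blind forecast of 31.0 kcal/mol for the barrier in electronic energy above the minimum at the reactant end of the path at B3LYP-D3(BJ)/def2-SVP in the gas phase came out 12.2 kcal/mol too high.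

And where along the stretch does the top sit? In the calculation, the transition state lies at 46% of the stretch of the path in which the bonds change. The blind forecast that the transition state would be central does not hold: judged by how far the bond changes have come, the transition state is early.

Go on past the top and look at the same pair of atoms again: 73% into the stretch of the path in which the bonds change, the electronic energy at B3LYP-D3(BJ)/def2-SVP in the gas phase stands at 10.7 kcal/mol above the minimum at the reactant end of the path; C8-C6 is 1.98 Å long (bond order 0.76).

What about the shape of the whole path? The blind forecast that the path would run in one stage holds: the path has a single stage.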